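`CC[CH:4]=[C:2]=O.ClC=[C:9]=[O:7]`

Two groups stand on or next to the reacting atoms as drawn: an ethyl group on C4 of one molecule, and a chlorine on the carbon next to C9 of the other. The first molecule is ethylketene, `CC[CH:4]=[C:2]=O`. Its C4 carries the ethyl group and one hydrogen and is joined by a double bond to C2, the central carbon of the ketene unit, and C2 holds a terminal oxygen by a second double bond. The second molecule is chloroketene, `ClC=[C:9]=[O:7]`. Here C9 is the central carbon of the ketene unit and O7 is its terminal oxygen. The terminal carbon at the other end of the unit carries the chlorine and one hydrogen; it bears no label, and neither does the oxygen on C2. In the reaction as drawn, C4-C9 forms and C2-O7 forms, while C4-C2 drops to a single bond and C9-O7 drops to a single bond.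

The product is a four-membered ring of three carbons and one oxygen. With its labels it is `CC[C@H:4]1[C:2](=O)[O:7]/[C:9]1=C\Cl`. Around the ring the atoms run from C4 to C2, then to O7, then to C9, and back to C4. The oxygen that C2 brought with it remains on C2 as a carbonyl oxygen outside the ring, so C2 and O7 belong to a cyclic ester group. The ethyl group remains on C4, which also keeps its hydrogen and is drawn with a defined configuration. C9 now carries a double bond to a carbon outside the ring, and that carbon holds the chlorine and its hydrogen.

47 reactions that we have computed ourselves make up a card of this reaction's class: each, as drawn, a [2+2] cycloaddition of two ketenes to a 4-alkylidene beta-lactone (the diketene type), each with a path that joins its two ends; all of them pair two ketenes with at most one group each, and have a halogen as their varied group. At ωB97M-V/def2-TZVP//B3LYP-D3(BJ)/def2-SVP in the gas phase, all energies are electronic; a barrier counts from the separated molecules. Eight of ten barriers of the card lie between 9.3 kcal/mol and 18.6 kcal/mol; the median is 13.7 kcal/mol. With each member left out in turn, the median of the others misses its barrier by 2.9 kcal/mol on the mean and comes within two kcal/mol for 40% of them. This reaction's own estimate, made without it, is 13.8 kcal/mol. Its calculated barrier is 11.1 kcal/mol. That lies inside the span of the card's middle eight tenths. At 2.7 kcal/mol too high, the estimate's miss is about as large as the card's mean error of 2.9 kcal/mol. At the saddle point, for C4-C9 the card's middle eight tenths run from 1.64 Å to 1.92 Å, the card's estimate is 1.79 Å, the calculated length 1.66 Å; for C2-O7 the card's middle eight tenths run from 2.35 Å to 2.60 Å, the card's estimate is 2.44 Å, the calculated length 2.45 Å. By how far its bonds have changed, this is a central transition state.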